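`C[CH:7](C)[C:9](C)(C)[O:6][CH:5]=[O:3]`

C9 carries two methyl groups and the ester oxygen O6. Its neighbour C7 carries two further methyl groups and the hydrogen H7. O6 is joined to C5, and C5 bears the carbonyl oxygen O3. The step as drawn is `C[CH:7](C)[C:9](C)(C)[O:6][CH:5]=[O:3]>>C[C:7](C)=[C:9](C)C.[O:6]=[CH:5][OH:3]`.

The step drawn here, read from left to right, is an ester pyrolysis (syn elimination of an acid from a carboxylic or carbonic ester).

Which bonds must change? H7-O3 forms, while H7-C7 and C9-O6 break. C7-C9 rises to a double bond, O6-C5 rises to a double bond, and C5-O3 drops to a single bond. H7, C7, C9, O6, C5 and O3 form a ring of six atoms at the transition state.

What should the structures lead one to expect? The forecaster expected the path to run through one transition state with no intermediate. The forecaster reasoned that the two methyl groups on C9 would stabilise positive character developing there. It reasoned that the heavily substituted alkene would give extra push, and that the barrier should lie below those of simpler esters. The forecaster expected C9-O6 to change before H7-O3. It argued that the tertiary centre at C9 would make the carbon-oxygen cleavage lead. It judged that the transition state would be central.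

Now the path itself, from the reactant end. Throughout, energies are given in electronic energy at B3LYP-D3(BJ)/def2-SVP in the gas phase, unless something else is named, and a barrier is counted from the minimum at the reactant end of the path. The bond orders are of Wiberg's kind, in the IAO basis and the charges are IAO charges.

Look at C9-O6 and the two bonds to H7: at 27% of the stretch of the path in which the bonds change the electronic energy at B3LYP-D3(BJ)/def2-SVP in the gas phase is 25.9 kcal/mol above the minimum at the reactant end of the path, with H7-O3 at 1.74 Å (bond order 0.07), H7-C7 at 1.09 Å (0.83), C9-O6 at 1.78 Å (0.67).

Where does the transition state lie? The transition state comes at 72% of the stretch of the path in which the bonds change. The blind forecast that the transition state would be central holds: judged by how far the bond changes have come at the transition state, 51% on average (under 40% early, over 60% late), the transition state is central; the per cent of the stretch says where it lies on the way, which is another measure.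

How high is the climb? It comes to a 46.0 kcal/mol barrier in electronic energy above the minimum at the reactant end of the path at ωB97M-V/def2-TZVP//B3LYP-D3(BJ)/def2-SVP in the gas phase. The path's own profile has a 40.8 kcal/mol barrier in electronic energy above the minimum at the reactant end of the path at B3LYP-D3(BJ)/def2-SVP in the gas phase. The blind forecast of 36.0 kcal/mol for the barrier in electronic energy above the minimum at the reactant end of the path at B3LYP-D3(BJ)/def2-SVP in the gas phase was 4.8 kcal/mol too low.

Do the two bonds to H7 change one after the other? Along the path H7-C7 and H7-O3 change together.

And how does C9-O6 stand at the saddle point? C9-O6 is further along than H7-O3 at the transition state, and C9-O6 is further along than H7-C7 at the transition state. On the sequence of these bonds along the path, the blind forecast that C9-O6 would change before H7-O3 along the path has the numbers leaning in its favour: they put C9-O6 ahead, though not by enough on every measure for a firm call. The forecast that the path would run in one stage holds: the path runs in one stage.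

The same three bonds once more, H7-O3, H7-C7 and C9-O6: at 74% of the stretch of the path in which the bonds change the electronic energy at B3LYP-D3(BJ)/def2-SVP in the gas phase is 40.7 kcal/mol above the minimum at the reactant end of the path, with H7-O3 at 1.40 Å (bond order 0.31), H7-C7 at 1.27 Å (0.50), C9-O6 at 2.22 Å (0.20).

At 74% of that stretch the path is not yet at its end: the energy there lies 32.8 kcal/mol above the minimum at the product end of the path. The calculation gives a 7.9 kcal/mol reaction energy in electronic energy between the minima at the two ends of the path at B3LYP-D3(BJ)/def2-SVP in the gas phase.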